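Let us look at what sits on the reacting atoms in `c1cc(cc2c1C[N:8]([C@H]1C[C@H](C1)N=C=S)C2)-c1ccc(c(c1)F)OC.C[CH2:1][Br:4]>>COc1ccc(-c2ccc3c(c2)C[N@+:8]([C@H]2C[C@@H](N=C=S)C2)([CH2:1]C)C3)cc1F.[Br-:4]`. N8 carries three carbons: two methylene carbons and one carbon of a carbocycle. Those two methylene groups belong to a five-membered ring fused to a benzene ring, and the third carbon belongs to a four-membered ring whose opposite carbon bears an isothiocyanate group. C1 carries a methyl group, two hydrogens and Br4. Comparing the two sides, we see that N8-C1 forms and C1-Br4 breaks. In the product N8 bears a formal positive charge, and Br4 is a bromide anion. The change drawn is a displacement of halide from an alkyl halide by a tertiary amine.

How high is the barrier of this step? And how many numbers can one saddle point carry? For our numbers, values are gas-phase electronic energy, measured from the separate molecules, if nothing else is said. Both energies and geometries are those of OrbMol v2, a neural network potential. On that footing the step has a 25.9 kcal/mol barrier in electronic energy above the separated molecules. The path started from one initial conformer.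

Now let us change the kind of energy on the board. The treatment of low modes after Grimme gives each vibration an entropy between that of a harmonic oscillator and that of a free rotor, nearer the rotor the softer the vibration, while zero-point energy and enthalpy stay harmonic. With that treatment in place, on the scale of free energy (low modes after Grimme, 1 atm and 298 K), the barrier from the isolated molecules lies 14.2 kcal/mol above its value in electronic energy. The step now carries a 40.1 kcal/mol barrier in free energy above the separated molecules.

Next we ask where the count begins. We can take the two molecules apart, or we can take them held together in one minimum on the reactant side. How far apart do these two zeros lie? From the partners' complex the electronic barrier is 3.4 kcal/mol higher than from the separated molecules. The saddle point then carries a 29.3 kcal/mol barrier in electronic energy above the partners' complex. Beside it stands a 31.8 kcal/mol barrier in free energy above the complex of the two partners. The potential approximates ωB97M-V in def2-TZVPD.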